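`[H]/N=[C:5]1\[C-:8](O)[C:6](C)(C)[N@H+:3]1O`

I start with the ring. Four atoms carry all the change: N3, C5, C8 and C6. In the reactant `[H]/N=[C:5]1\[C-:8](O)[C:6](C)(C)[N@H+:3]1O` they are bonded in a closed loop. N3 is joined to C5, C5 to C8, C8 to C6, and C6 back to N3. So the drawn molecule holds a four-membered ring.

I note what hangs on each atom. N3 bears a hydrogen, a hydroxyl group and a formal positive charge. C8 bears a hydroxyl group and a formal negative charge. C6 carries two methyl groups. C5 has the imine nitrogen outside the ring, double-bonded to it.

Now the product, `[H]/N=[C:5](\[C:8](O)=[C:6](C)C)[NH:3]O`. The loop is open. N3 and C6 are no longer joined. N3 stays on C5 and is drawn neutral. C8 is drawn neutral too. The formal charges are gone.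

I commit to the bond list. N3-C6 breaks. C8-C6 rises to a double bond. Nothing is drawn as forming. The atoms keep their neighbours otherwise, and the chain runs N3, C5, C8, C6.

What is open? How high is the climb to open this ring? Where on the path does the transition state lie? How long is N3-C6 near the start of the change, and how long near its end? Does the opening pass through a resting place on the way?

I need conventions to go on. For the energies, barriers are counted from the minimum at the reactant end of the path; unless something else is named they are given in electronic energy, in the gas phase, at B3LYP-D3(BJ)/def2-SVP. For the bonds, bond orders are Wiberg bond orders in the IAO basis.

I go to the reactant end and watch the one bond that must go. I look at the distance between the charged nitrogen and the dimethyl carbon: at 4% of the stretch of the path in which the bonds change the electronic energy at B3LYP-D3(BJ)/def2-SVP in the gas phase is 6.9 kcal/mol above the minimum at the reactant end of the path, with N3-C6 at 1.65 Å (bond order 0.80).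

Next I want the top. In the calculation, the transition state lies at 39% of the stretch of the path in which the bonds change. As for its character, judged by how far the bond changes have come, the transition state is central. I also want a marker for the breaking bond itself, and the computed path supplies one: N3-C6 is half changed at 42% of the stretch of the path in which the bonds change.

Now the height. The ring opening has a 14.0 kcal/mol barrier in electronic energy above the minimum at the reactant end of the path at B3LYP-D3(BJ)/def2-SVP in the gas phase. On the same geometries, the second method finds a 17.4 kcal/mol barrier in electronic energy above the minimum at the reactant end of the path at ωB97M-V/def2-TZVP//B3LYP-D3(BJ)/def2-SVP in the gas phase.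

Is there a resting place? On that question, the path runs in one stage.

I move on to the product end. The thing to look at is again the gap between N3 and C6, and where the energy stands against the start: at 98% of the stretch of the path in which the bonds change the electronic energy at B3LYP-D3(BJ)/def2-SVP in the gas phase is 1.3 kcal/mol below the minimum at the reactant end of the path, with N3-C6 at 2.41 Å (bond order 0.06).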